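What could a reader of these structures know in advance, and what stayed hidden? The forecaster saw the structures, the bonds that change, the level, the medium and the question asked; it saw no number of the calculation. The reaction as drawn is `CC[c:4]1[cH:5][cH:7][c:9]([O:2][CH2:12]/[CH:1]=[CH:6]/C)[cH:8][cH:13]1>>CC[C:4]1=[CH:5][C@@H:7]([C@H:6](C)[CH:1]=[CH2:12])[C:9](=[O:2])[CH:8]=[CH:13]1`. The step drawn here, read from left to right, is a Claisen-type [3,3]-sigmatropic rearrangement of an allyl vinyl or allyl aryl ether, sulfide or amine.

What can be read off the drawing itself? The reactant has a benzene ring with an ethyl group on C4 and the ether oxygen O2 on C9. From O2 runs a chain through C12 and C1 to C6, with a double bond C1-C6 and a methyl group on C6. In the product C7-C6 has formed and O2-C12 is broken. C9-O2 and C12-C1 have each risen to a double bond, and C1-C6 has dropped to a single bond. In the ring, C7-C9, C7-C5, C9-C8 and C4-C13 end as single bonds, and C5-C4 and C13-C8 end as double bonds.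

The drawing leaves open how high the path climbs, how long the two changing bonds are at the transition state, and where that transition state stands. The forecaster reasoned that the benzene ring would be given up on the way to the product, and that this would push the barrier up. It expected the ethyl group and the methyl group on C6 to have small effects. From this the forecaster guessed a single figure for the barrier in free energy. It expected the carbon-oxygen bond to be stretched at the transition state. The forecaster reasoned that the forming bond C7-C6 would remain the longer of the two, because the methyl group on C6 and the need to bend the allyl chain over the ring would hold it back. The forecaster concluded that the transition state would be central, since neither bond would be near completion.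

How high, then, is the climb? The terms of any comparison have to be fixed beforehand: energies are given in free energy (harmonic, 1 M) at ωB97M-V/def2-TZVP//B3LYP-D3(BJ)/def2-SVP in the gas phase and a barrier is counted from the minimum at the reactant end of the path, unless something else is named. The calculation arrives at a barrier of 39.6 kcal/mol above the minimum at the reactant end of the path, in free energy (harmonic, 1 M) at ωB97M-V/def2-TZVP//B3LYP-D3(BJ)/def2-SVP in the gas phase. The blind forecast of 34.0 kcal/mol for the barrier in free energy (harmonic, 1 M) above the minimum at the reactant end of the path at ωB97M-V/def2-TZVP//B3LYP-D3(BJ)/def2-SVP in the gas phase came out 5.6 kcal/mol too low.

What separates the two ends of the path? The computed answer is a reaction energy that comes to 12.2 kcal/mol between the minima at the two ends of the path, in free energy (harmonic, 1 M) at ωB97M-V/def2-TZVP//B3LYP-D3(BJ)/def2-SVP in the gas phase.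

Next come the distances, beginning with the two carbons that must bond. The optimised structures place C7-C6 at 1.58 Å at the product end of the path and C7-C6 at 2.23 Å at the transition state. The forecast of 2.25 Å for C7-C6 came out 0.02 Å too long, which counts as a hit.

What of the bond that has to break? Its two structures show O2-C12 at 1.42 Å at the reactant end of the path and O2-C12 at 2.20 Å at the transition state. The forecast of 2.05 Å for O2-C12 came out 0.15 Å too short, which counts as a hit.

Distances are one measure, and a sceptic wants a second. The charges are IAO charges and the bond orders are of Wiberg's kind, in the IAO basis, at B3LYP-D3(BJ)/def2-SVP. At the saddle point the two bonds in question have a C7-C6 bond order of 0.36 at the transition state and an O2-C12 bond order of 0.25. Around them stand a C9-O2 bond order of 1.48, a C12-C1 bond order of 1.57 and a C1-C6 bond order of 1.36.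

And the ring, which has to reorganise in the same step? It shows a C7-C9 bond order of 1.16, a C7-C5 bond order of 1.26 and a C9-C8 bond order of 1.17. The remaining ring bonds have a C5-C4 bond order of 1.55, a C4-C13 bond order of 1.24 and a C13-C8 bond order of 1.62.

Which charges do the two ends of the breaking bond carry? The calculation assigns -0.33 e on O2 at the reactant end of the path and -0.45 e on O2 at the transition state. The carbon partner carries -0.04 e on C12 at the reactant end of the path and -0.16 e on C12 at the transition state.

A single bond order needs the whole change of that bond beside it. How far has each bond travelled? C7-C6 stands at 39% of its change in bond order, and O2-C12 stands at 74% of its change in bond order. On average the two forming and breaking bonds stand at 57% of their change in bond order. At the transition state, O2-C12 is further along than C7-C6. The path has a single stage, and along the path O2-C12 changes before C7-C6. The blind forecast that the transition state would be central holds: the transition state is central.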